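Here is your step, `CC(C)C[C:9]1=[CH:7]CCC[C@@H:6]1[N:3]=[N+:5]=[N-:8]>>CC(C)C[C:9]1=[CH:6]CCC[C@H:7]1[N:8]=[N+:5]=[N-:3]`, and here is what it has to do: N8-C7 forms and N3-C6 breaks. As drawn, from left to right, this step is a [3,3]-sigmatropic shift of an allylic azide (Winstein rearrangement). The two sides of this step are mirror images of one molecule, which a drawing without stereo marks does not show: the step is degenerate.

Now read the drawing with me. The ring has six members. An isobutyl group sits on C9, which is bonded to both C6 and C7. C6 carries the azide through N3, and N8 is the free end of that chain. C9-C7 drops to a single bond and C6-C9 rises to a double bond.

What do you ask of such a step? Do N8-C7 and N3-C6 change in one go, or does an intermediate stand between them? Which of the two has come further at the transition state? And how high is that transition state?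

Start with the distances. You begin with N3-C6 measuring 1.49 Å at the reactant end of the path, and you finish with N8-C7 measuring 1.49 Å at the product end of the path. The optimised transition state has 2.20 Å for N8-C7 and 2.18 Å for N3-C6 at the transition state.

How far has each bond come in terms of bonding? Note that bond orders are Wiberg bond orders in the IAO basis and charges are IAO charges, at B3LYP-D3(BJ)/def2-SVP. The two partial bonds carry an N8-C7 bond order of 0.30 at the transition state and an N3-C6 bond order of 0.31. N8-C7 stands at 33% of its change in bond order, whereas N3-C6 stands at 66% of its change in bond order. Along the path N8-C7 lags behind N3-C6.

Does the path pause anywhere? The path runs in one stage, and the transition state is central.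

And the azide chain itself, drawn with two double bonds on both sides? There you find an N5-N8 bond order of 1.91 at the transition state and an N3-N5 bond order of 1.90.

Which way does charge shift between N8 and C7? The calculation has N8 with a charge of -0.21 e at the reactant end of the path and N8 with a charge of -0.33 e at the transition state. On the other side stand C7 with a charge of -0.14 e at the reactant end of the path and C7 with a charge of -0.03 e at the transition state.

Now the height. Keep this convention in mind: unless something else is named, an energy here is a free energy (low modes after Grimme, 1 M) at ωB97M-V/def2-TZVP on geometries from B3LYP-D3(BJ)/def2-SVP in the gas phase, and a barrier is counted from the reactant at its lowest located minimum. The climb comes out as a barrier of 25.5 kcal/mol in free energy (low modes after Grimme, 1 M) above the reactant at its lowest located minimum at ωB97M-V/def2-TZVP//B3LYP-D3(BJ)/def2-SVP in the gas phase.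

Where does the step end? It closes with a reaction energy in free energy (low modes after Grimme, 1 M) between the separate, relaxed molecules of the two sides at ωB97M-V/def2-TZVP//B3LYP-D3(BJ)/def2-SVP in the gas phase that comes to -0.1 kcal/mol.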